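How far along its path does the saddle point of this step lie, and where does that place stand among the steps of its class?

Take the reactant end of the path, before any bond has started to change. The step as drawn is `Fc1c(F)c(F)c(/[CH:8]=[CH:3]\[CH2:1][SiH3:7])c(F)c1F>>Fc1c(F)c(F)c([C@@H:8]([CH:3]=[CH2:1])[SiH3:7])c(F)c1F`. As drawn, from left to right, this step is a 1,3-silyl shift of an allylsilane.

In the reactant, Si7 is the silicon of a silyl group: it bears three hydrogens and is bonded to one carbon, C1. C1 is a methylene carbon with two hydrogens, and its remaining bond goes to C3. C3 carries one hydrogen and is joined by the drawn double bond to C8. C8 carries one hydrogen and a benzene ring, and all five remaining carbons of that ring bear fluorine. The two ring carbons next to the point of attachment therefore both carry fluorine. Along the three-carbon chain the groups beyond hydrogen are thus two: the silyl group on C1 and the fluorinated ring on C8, the carbon that receives the silicon.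

Between the two ends of the path, one bond forms and one breaks. Si7-C8 forms and Si7-C1 breaks, so the silicon moves from one end of the chain to the other, while C3, the middle carbon, stays bonded to both ends. In the same step C1-C3 rises to a double bond and C3-C8 drops to a single bond. No atom enters or leaves, so the product is an isomer of the reactant.

At the product end, C8 bears four different groups: the silyl group, a hydrogen, the fluorinated ring and C3. It is drawn as a stereocentre with one defined configuration. C1 is now the methylene end of a terminal double bond, with two hydrogens and a bond to C3. The silyl group keeps its three hydrogens and the ring keeps its five fluorines, as drawn on both sides.

Counted from the minimum at the reactant end of the path, the energies are electronic, at B3LYP-D3(BJ)/def2-SVP in the gas phase; how far a bond has come is measured by the share made of its change in Wiberg bond order from end to end of the path. The barrier comes to 48.3 kcal/mol, the reaction energy to +5.6 kcal/mol. The saddle point in numbers: Si7-C8 2.37 Å (bond order 0.23) and Si7-C1 2.42 Å (bond order 0.21). At the saddle point the two forming and breaking bonds have come 51% of their way on the mean; its class, 45 steps computed alike, has a median of 52%, with eight of ten from 50% to 54%: this step lies at the lower edge of that span, within a point of its end. Cut in two at their median reaction energy, +4.2 kcal/mol, these steps part so: the less uphill half has its saddle points at a median of 51%, the other half at 53%: in this class the bonds have come less far at the saddle points of the less uphill steps; this step is of the more uphill half. Three classes computed alike, in the order of their median reaction energies, each with that median and with the median of how far the bonds have come at its saddle points: a Diels-Alder reaction with an alkyne as the dienophile, 78 steps: -54.9 kcal/mol, 29%; a four-centre beta-elimination of a 2-substituted ethylsilane, 33 steps: -6.3 kcal/mol, 54%; this step's class, 45 steps: +4.2 kcal/mol, 52%. Of every 100 steps of this step's class 0 have the bond in Si7-C8's place further along at the saddle point, 100 the one in Si7-C1's place, and in 0 the two are level or no call can be made; in this step Si7-C1 is the further along. Within 2 points of the median of this step's class: there lie eight of ten or more of its steps, and so much a next step of the class has to allow for; less far the less uphill that next step is.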